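The forecaster thought at once of a swap: two heteroatoms that would trade carbons. Let me read the drawing myself. The reactant is `C=[N:1][CH2:8][C:4](C)(N)[O:2]C`. N1 is the imine nitrogen and sits on the methylene carbon C8. O2 is the methoxy oxygen and sits on C4. C4 also bears a methyl group and an amino group. The product is `C=[N:1][C:4](C)(N)[CH2:8][O:2]C`. There N1 sits on C4 and O2 sits on C8. So I write down four changes. C4-N1 forms. C8-O2 forms. C4-O2 breaks. C8-N1 breaks. The reacting atoms make a ring of four atoms at the saddle point.

Now the forecast. The forecaster reasoned that two sigma bonds to carbon would have to be weakened in one transition state. It reasoned that the bridging atoms would use orbitals poorly directed at both carbons. The barrier was expected to be high on those grounds. The forecaster thought the methyl and amino groups on C4 would help by supporting positive charge there. It reasoned that the lone pairs on N1 and O2 would be available for the new bonds. The forecaster judged that none of this would bring the cost down to an easy one. The forecaster assumed that reactant and product would be close in energy, so the transition state should be central. It expected C4-N1 and C8-N1 to have much the same length there, with C4-N1 expected to be the slightly longer of the two.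

I turn to the calculation.

The saddle point and the energies are the RGD1 data set's: electronic energies at B3LYP-D3/TZVP in the gas phase, each side as the set optimised it. The set assigned the saddle point to this reaction with a trained classifier and reports no path followed from it at a DFT level. Bond orders (Wiberg, IAO basis) and IAO charges are ours, at B3LYP-D3(BJ)/def2-SVP on the set's geometries.

I take the nitrogen's two bonds as my opening question. The saddle point has C4-N1 measuring 2.39 Å at the transition state. Here the forecast of 2.12 Å for C4-N1 was 0.27 Å too short. I note that and move on. The bond from the nitrogen to the methylene carbon comes next, and the optimised structure has C8-N1 measuring 2.08 Å. On this distance, the forecast of 2.02 Å for C8-N1 was 0.06 Å too short, which counts as a hit.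

Now the oxygen. On its two distances: C4-O2 at the transition state, 2.26 Å, is longer than C8-O2, 1.89 Å.

How far has each bond come? I go through the forming pair. C4-N1 has made 13% of its change in bond order at the transition state, and C8-O2 has made 42% of its change in bond order. Then the breaking pair. C4-O2 has made 88% of its change in bond order, and C8-N1 has made 65% of its change in bond order. At C4 I set the two bonds side by side: at the transition state, C4-O2 is further along than C4-N1. At C8 I do likewise: C8-N1 is further along than C8-O2 at the transition state. The spread among the four is expressed by a synchronicity of 0.68 at the transition state. For the average, the four forming and breaking bonds have made 52% of their change in bond order on average at the transition state. That brings me to where the saddle point stands between the two sides. The blind forecast that the transition state would be central holds: the transition state is central.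

Energies remain. Between the two sides the calculation finds a reaction energy that comes to 3.0 kcal/mol. The back reaction faces a reverse barrier of 70.2 kcal/mol above the product. In the forward direction the swap has a barrier above the reactant that comes to 73.1 kcal/mol. Against that figure, the blind forecast of 52.0 kcal/mol for the barrier was 21.1 kcal/mol too low.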